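`ClC[C:9](CCl)=[O+:1][O-:5].[OH2:2]`

Two chloromethyl groups sit on C9, and each holds its chlorine on the carbon next to C9. C9 is also double-bonded to O1, which carries a formal plus charge and is joined to O5, which carries a formal minus charge. The other molecule is water, with O2 bonded to H2 and to a second hydrogen. The step as drawn is `ClC[C:9](CCl)=[O+:1][O-:5].[OH2:2]>>ClC[C:9](CCl)([O:1][OH:5])[OH:2]`. As drawn, from left to right, this step is a gas-phase addition of the O-H bond of a single water or alcohol molecule across a carbonyl oxide. Partner A is `[O-:5][O+:1]=[C:9](CCl)CCl`, which bears O1, O5 and C9, and partner B is `[OH2:2]`, which bears O2 and H2.

Reading across the arrow, two bonds have to form, C9-O2 and O5-H2, and one has to break, O2-H2. C9-O1 drops to a single bond. In the product C9 carries four single bonds: to the two chloromethyl carbons, to O1 and to O2. O1 and O5 stay joined to each other, and O2 keeps its second hydrogen.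

The forecaster pictured O2 attacking C9 with H2 passing over to O5. It reasoned that the chloromethyl groups should draw electrons away from C9 and help that attack. It also reasoned that the same two groups should stand in the way of the incoming water. The forecaster judged that these two effects would pull against each other in setting the barrier above the complex. At the transition state the carbon should be changing from planar toward tetrahedral, with the new C9-O2 bond still forming. The forecaster expected O2-H2 to be only modestly stretched, with H2 still largely on O2. It reasoned that the proton transfer would finish only once C9-O2 had largely formed. The forecaster concluded that C9-O2 would be further along than O2-H2.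

Now to the saddle point itself. The optimised structure has 2.02 Å for C9-O2 and 1.50 Å for O5-H2 and 1.06 Å for O2-H2 at the transition state. On the new carbon-oxygen bond, the forecast of 1.95 Å for C9-O2 came out 0.07 Å too short, which counts as a hit. The forecast of 1.08 Å for O2-H2 came out 0.02 Å too long, which counts as a hit. For a yardstick, the calculation has C9-O2 at 1.40 Å and O5-H2 at 0.98 Å at the product end of the path, and O2-H2 at 0.98 Å at the reactant end of the path.

Next comes the bonding at that point. By bond order is meant the Wiberg bond order in the IAO basis, by charge the IAO charge, at B3LYP-D3(BJ)/def2-SVP. Here C9-O2 has made 32% of its change in bond order at the transition state, O5-H2 has made 22% of its change in bond order and O2-H2 has made 22% of its change in bond order. As for the attack at carbon against the loss of the water proton, the blind forecast that C9-O2 would be further along than O2-H2 at the transition state has the numbers leaning in its favour: they put C9-O2 ahead, though not by enough on every measure for a firm call. For the two bonds to the proton, O5-H2 and O2-H2 are about equally far along at the transition state, and along the path O5-H2 and O2-H2 change together. Along the path the bonds change in one stage. The three forming and breaking bonds have made 25% of their change in bond order on average at the transition state, and the saddle point is early.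

What motion carries the system over the top? The saddle point has a single imaginary frequency of 384i cm-1, and O5-H2 makes up 60% of the stretching of the three forming and breaking bonds in the imaginary mode. Which partner gives electrons as the two meet? At that same point, partner B has given up 0.07 e of charge at the transition state, and partner A has taken up 0.07 e of charge at the transition state.

That leaves the height of the step. Unless something else is named, an energy here is an enthalpy at B3LYP-D3(BJ)/def2-TZVP on geometries from B3LYP-D3(BJ)/def2-SVP in the gas phase, and a barrier is counted from the complex of the two partners. For this step the calculation gives a barrier in enthalpy above the complex of the two partners at B3LYP-D3(BJ)/def2-TZVP//B3LYP-D3(BJ)/def2-SVP in the gas phase that comes to 8.4 kcal/mol. The blind forecast of 9.0 kcal/mol for the barrier in enthalpy above the complex of the two partners at B3LYP-D3(BJ)/def2-TZVP//B3LYP-D3(BJ)/def2-SVP in the gas phase came out 0.6 kcal/mol too high, which counts as a hit. And where does the step end? The path runs on to `OOC(O)(CCl)CCl`, with a reaction energy in enthalpy between the minima at the two ends of the path at B3LYP-D3(BJ)/def2-TZVP//B3LYP-D3(BJ)/def2-SVP in the gas phase that comes to -30.0 kcal/mol.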